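I start where the forecaster started, with the two drawn molecules and nothing else. The forecaster thought of a water molecule adding across one bond of a three-membered carbon ring, with nothing there to catalyse it. I write the reaction down: `CC(N)[CH:6]1C[CH2:4]1.[OH2:1]>>CC(N)[CH2:6]C[CH2:4][OH:1]`. To fix the names, partner A is `[OH2:1]`, which bears O1 and H1, and partner B is `CC(N)[CH:6]1C[CH2:4]1`, which bears C4 and C6.

I go through the drawn changes. C4-C6 breaks. O1-H1 breaks. C4-O1 forms. C6-H1 forms. C4 is a methylene carbon of the ring. C6 is the ring carbon that carries the side chain with the amino group. The four reacting atoms close a ring of four at the transition state.

Now the forecaster's reasoning on the height. It reasoned that the oxygen-hydrogen bond of water would have to stretch a long way before the new carbon-hydrogen bond could pay anything back. It thought the bent ring bond would be poorly placed for oxygen and hydrogen to arrive at its two ends at once. The forecaster expected the opening of the ring to help somewhat. The forecaster judged that neither substituent would be conjugated with the breaking bond, so it expected a barrier typical of uncatalysed water additions to plain hydrocarbons.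

Next its reasoning on the position. The forecaster expected the step to release much energy, and it reasoned that this would pull the transition state toward the reactants. It thought the intrinsic cost of moving the hydrogen would push it back again. The guess was therefore a central transition state. The forecaster pictured the carbon-oxygen bond as only partly made there, and it expected the carbon-hydrogen bond to be still clearly stretched.

I turn to the calculation, geometry to begin with. I take the hydrogen's new bond. The optimised saddle point has C6-H1 measuring 1.29 Å at the transition state. On this length, the forecast of 1.35 Å for C6-H1 came out 0.06 Å too long, which counts as a hit. I move to the oxygen's new bond. The same structure shows C4-O1 measuring 2.24 Å. The forecast of 2.05 Å for C4-O1 came out 0.19 Å too short.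

The two breaking bonds complete the ring of four. They stand at O1-H1 measuring 1.32 Å and C4-C6 measuring 2.09 Å.

How far has each bond come? A word on terms is needed: by bond order is meant the Wiberg bond order in the IAO basis, by charge the IAO charge, at B3LYP-D3(BJ)/def2-SVP. For the ring bond, C4-C6 has covered 70% of the way to its product bond order at the transition state. For the bond to oxygen, C4-O1 has covered 41% of the way to its product bond order. Over the whole set, the four forming and breaking bonds have made 57% of their change in bond order on average. Regarding the place of the saddle point on the path, the blind forecast that the transition state would be central holds: the transition state is central.

Only the height is left. The convention comes now: the level is ωB97M-V/def2-TZVP//B3LYP-D3(BJ)/def2-SVP in the gas phase and the energies are given in electronic energy, unless something else is named; a barrier is counted from the separated molecules. I look at what each partner pays. In the calculation, the 41.0 kcal/mol of electronic energy to distort partner A, the 51.1 kcal/mol of electronic energy to distort partner B and the electronic interaction energy of -17.3 kcal/mol between them add up to the barrier of 74.8 kcal/mol in electronic energy above the separated molecules at B3LYP-D3(BJ)/def2-SVP in the gas phase. That is the level of the geometry. I commit to the reference value. The climb comes out as a barrier in electronic energy above the separated molecules at ωB97M-V/def2-TZVP//B3LYP-D3(BJ)/def2-SVP in the gas phase that comes to 82.4 kcal/mol. Against that figure, the blind forecast of 62.0 kcal/mol for the barrier in electronic energy above the separated molecules at ωB97M-V/def2-TZVP//B3LYP-D3(BJ)/def2-SVP in the gas phase came out 20.4 kcal/mol too low.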